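`Br/[CH:8]=[CH:4]/[CH:2]=[CH2:1].C[N:9]=[O:6]>>C[N:9]1[C@H:8](Br)[CH:4]=[CH:2][CH2:1][O:6]1`

`[CH2:8]=[CH:4][CH:2]=[CH2:1].C[N:9]=[O:6]>>C[N:9]1[CH2:8][CH:4]=[CH:2][CH2:1][O:6]1`

The pair shown is made of two reactions of a single class: from left to right as drawn, a hetero-Diels-Alder reaction of a diene with a heterodienophile each time.

One group differs between the two: the bromo member has a bromine atom on C8, and the hydrogen member has a hydrogen atom there. Left-hand side, both members: a four-carbon diene with double bonds at C8-C4 and C2-C1, plus a second molecule with a methyl group on N9 and a double bond at N9-O6. Right-hand side, both members: one molecule, a ring of six atoms running N9, C8, C4, C2, C1, O6. Two new bonds are there that the left-hand side lacks: C8-N9 and C1-O6. C4-C2 rises to a double bond. C8-C4 drops to a single bond, C2-C1 drops to a single bond, and N9-O6 drops to a single bond. Position of the bromine: on the left-hand side it is on C8, a chain end and one of the atoms that gets a new bond; on the right-hand side it is on C8 as a ring carbon bonded to N9 and C4.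

Right-hand side less left-hand side, taken between the separate, relaxed molecules of the two sides: that is either member's reaction energy; two reaction energies within 1.0 kcal/mol of each other are too close to call; otherwise the more negative one is named as the lower; what is compared throughout is the electronic reaction energy at B3LYP-D3(BJ)/def2-SVP; the structures of reactants and products were optimised once, in the gas phase, and both media use them.

In the gas phase, -43.6 kcal/mol is computed as the reaction energy of the bromo member, -36.1 kcal/mol as that of the hydrogen member; the bromo member's reaction energy is the lower of the two, by 7.5 kcal/mol.

Taken in a conductor-like polarizable continuum model of toluene, the reaction energy is -43.8 kcal/mol in the bromo member's case and -35.3 kcal/mol in the hydrogen member's; the bromo member's reaction energy is the lower of the two, by 8.5 kcal/mol.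

On paper, the hydrogen member's reaction forwards and the bromo member's backwards add up to an exchange, whose energy is the hydrogen member's reaction energy less the bromo member's.

On going from the gas phase to the conductor-like model of toluene the reaction energy of the bromo member shifts by -0.2 kcal/mol, the one of the hydrogen member by +0.8 kcal/mol; the difference reads +7.5 kcal/mol in the gas phase and +8.5 kcal/mol in the conductor-like model of toluene and so changes by 1.0 kcal/mol.

In this class, where 479 pairs of 470 reactions are counted, the median sizes are 1.1 kcal/mol for the shift of a reaction energy and 0.3 kcal/mol for the change of a difference; in eight pairs out of ten the change stays at 0.7 kcal/mol or less; 337 pairs can be ranked in the gas phase, and in the conductor-like model of toluene the ranking is unchanged in 324, reversed in none and lost, as too close, in 13; this pair was itself counted.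

If the pair is a new one of this class, carry the difference in the gas phase over unchanged; eight times out of ten the difference in the conductor-like model of toluene lies within 0.7 kcal/mol of that; the lower member stays the lower in 324 of 337 pairs that can be ranked; for a single reaction energy the median shift is 1.1 kcal/mol, two times the difference's 0.3 kcal/mol or more; the accuracy of the continuum model is not what these counts test.

Carried over unchanged, this pair's difference would be off by 1.0 kcal/mol, outside the 0.7 kcal/mol allowed; in the gas phase as in the conductor-like model of toluene, the lower reaction energy belongs to the bromo member.

How often such an estimate holds was counted on some computed cases of the class; for further cases it may hold less often.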